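`C1CC1[NH2+:1][BH3-:8].COC[N:7]=[CH2:9]`

N1 carries a cyclopropyl group, the hydrogen H1 and the boron B8, and it bears a formal positive charge. B8 bears a formal negative charge and holds H8 among its three hydrogens. In the other molecule, N7 carries a methoxymethyl group and is double-bonded to C9, a methylene end. The step as drawn is `C1CC1[NH2+:1][BH3-:8].COC[N:7]=[CH2:9]>>C1CC1[NH:1][BH2:8].COC[NH:7][CH3:9]`. As drawn, from left to right, this step is a transfer of two hydrogens from an amine borane to an imine.

Which bonds change? H1-N1 and B8-H8 break, H1-N7 and H8-C9 form, and C9-N7 drops to a single bond.

What would the structures lead one to expect of the barrier? The forecaster reasoned that the negative charge on B8 should make H8 hydridic, and that the positive charge on N1 should make H1 acidic. It reasoned that H8 could reach the terminal carbon C9 easily. The forecaster thought that the methoxymethyl group should make N7 slightly less basic and C9 slightly more electrophilic. The forecaster expected both hydrogens to move in one step through a compact cyclic geometry. It reasoned that good charge complementarity should ease the passage.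

What would one expect of the reaction energy? Losing the two hydrogens should cost the boron-nitrogen partner little or be mildly favorable, since its boron-nitrogen bond should gain double-bond character. Adding them across the carbon-nitrogen double bond should be strongly favorable, and the sum should be clearly downhill.

How high is the saddle point in the calculation? What follows is electronic energy at ωB97M-V/def2-TZVP on geometries from B3LYP-D3(BJ)/def2-SVP in the gas phase, with each barrier counted from the separated molecules, wherever nothing else is named. The calculation finds a barrier of 10.2 kcal/mol in electronic energy above the separated molecules at ωB97M-V/def2-TZVP//B3LYP-D3(BJ)/def2-SVP in the gas phase. The blind forecast of 18.0 kcal/mol for the barrier in electronic energy above the separated molecules at ωB97M-V/def2-TZVP//B3LYP-D3(BJ)/def2-SVP in the gas phase turned out 7.8 kcal/mol too high.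

What does the kind of energy do to that number? Zero-point energy is the vibrational energy that a molecule keeps even at absolute zero. With this term included, the saddle point has a barrier of 8.7 kcal/mol in electronic energy with zero-point energy above the separated molecules at ωB97M-V/def2-TZVP//B3LYP-D3(BJ)/def2-SVP in the gas phase. Enthalpy is next, with a barrier of 8.1 kcal/mol in enthalpy above the separated molecules at ωB97M-V/def2-TZVP//B3LYP-D3(BJ)/def2-SVP in the gas phase. Free energy brings a barrier of 20.8 kcal/mol in free energy (harmonic, 1 atm) above the separated molecules at ωB97M-V/def2-TZVP//B3LYP-D3(BJ)/def2-SVP in the gas phase. The treatment of low modes is the next choice, and it brings a barrier of 21.6 kcal/mol in free energy (low modes after Grimme, 1 atm) above the separated molecules at ωB97M-V/def2-TZVP//B3LYP-D3(BJ)/def2-SVP in the gas phase.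

Then comes the standard state. The harmonic treatment on that footing brings a barrier of 18.9 kcal/mol in free energy (harmonic, 1 M) above the separated molecules at ωB97M-V/def2-TZVP//B3LYP-D3(BJ)/def2-SVP in the gas phase. The low-mode treatment brings a barrier of 19.7 kcal/mol in free energy (low modes after Grimme, 1 M) above the separated molecules at ωB97M-V/def2-TZVP//B3LYP-D3(BJ)/def2-SVP in the gas phase.

Where does the step lead? The step has a reaction energy that comes to -31.7 kcal/mol in electronic energy between the separate, relaxed molecules of the two sides at ωB97M-V/def2-TZVP//B3LYP-D3(BJ)/def2-SVP in the gas phase. The blind forecast of -26.0 kcal/mol for the reaction energy in electronic energy between the separate, relaxed molecules of the two sides at ωB97M-V/def2-TZVP//B3LYP-D3(BJ)/def2-SVP in the gas phase turned out 5.7 kcal/mol too high. The path has a reaction energy that comes to -28.8 kcal/mol in electronic energy between the minima at the two ends of the path at ωB97M-V/def2-TZVP//B3LYP-D3(BJ)/def2-SVP in the gas phase. The geometry method has a reaction energy that comes to -30.4 kcal/mol in electronic energy between the minima at the two ends of the path at B3LYP-D3(BJ)/def2-SVP in the gas phase.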